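A student asks: when only the group on the alkyne changes in this ring-forming reaction, what else changes along with the barrier?

Let us begin with the drawing, and take one member as our model, the methoxycarbonyloxy member: `C/[N+:8]([CH2-:2])=[CH:5]/[C:1](C)=[O:3].COC(=O)OC[C:9]#[CH:4]>>COC(=O)OC[C:9]1=[CH:4][CH2:2][N:8](C)[C@@H:5]1[C:1](C)=[O:3]`. Look at the reacting atoms one at a time. C2 is a methylene end that carries the negative charge as drawn, and it is bonded to N8, which carries the positive charge and a methyl group. C5 carries one hydrogen and the acetyl group, whose carbonyl carbon is C1. On the other molecule, C4 is the alkyne end with its hydrogen, and C9 is the inner alkyne carbon, bonded to a methylene carbon. All six members share the molecule `[CH2-]/[N+](C)=C\C(C)=O` and this same layout.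

Two bonds form in every member, C5-C9 and C2-C4, and no bond breaks as drawn. The triple bond C9-C4 is drawn as a double bond in the product, and the double bond C5-N8 as a single bond. The product as drawn holds a five-membered ring.

What differs, then? Only the group on that methylene carbon, one atom away from C9. It is bonded to none of C2, C4 or C5. The members fall into three groups as drawn. In the methoxycarbonyloxy, ethoxy `C#CCOCC` and trifluoromethoxy `C#CCOC(F)(F)F` members, an oxygen is bonded directly to the methylene carbon. In the oxazol-2-yl `C#CCc1ncco1` and 3-furyl `C#CCc1ccoc1` members, a five-membered ring is bonded there through one of its carbons. The methoxymethyl member `C#CCCOC` stands alone, with a second methylene carbon in its chain and the oxygen beyond that.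

Two questions are now open. How high is the barrier in each member? And which other quantity changes from member to member along with it?

One convention comes first: unless the sentence names something else, read every energy as electronic energy at ωB97M-V/def2-TZVP on geometries from B3LYP-D3(BJ)/def2-SVP in the gas phase and every barrier as measured from the separated molecules. Now the climb itself: in rising order of the barrier in electronic energy above the separated molecules at ωB97M-V/def2-TZVP//B3LYP-D3(BJ)/def2-SVP in the gas phase: the oxazol-2-yl member, 3.1 kcal/mol, and the trifluoromethoxy member, 3.2 kcal/mol, and the methoxycarbonyloxy member, 3.3 kcal/mol, and the ethoxy member, 3.4 kcal/mol, about the same; the 3-furyl member, 4.6 kcal/mol; the methoxymethyl member, 7.9 kcal/mol. Across the series that amounts to a range of 4.8 kcal/mol between the lowest and the highest value of the barrier in electronic energy above the separated molecules at ωB97M-V/def2-TZVP//B3LYP-D3(BJ)/def2-SVP in the gas phase in the series.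

Take the reaction energy next. For the three members with oxygen on the methylene carbon, the calculation gives a reaction energy of -74.7 kcal/mol in electronic energy between the separate, relaxed molecules of the two sides at ωB97M-V/def2-TZVP//B3LYP-D3(BJ)/def2-SVP in the gas phase for the methoxycarbonyloxy member, a reaction energy of -73.9 kcal/mol in electronic energy between the separate, relaxed molecules of the two sides at ωB97M-V/def2-TZVP//B3LYP-D3(BJ)/def2-SVP in the gas phase for the ethoxy member and a reaction energy of -75.2 kcal/mol in electronic energy between the separate, relaxed molecules of the two sides at ωB97M-V/def2-TZVP//B3LYP-D3(BJ)/def2-SVP in the gas phase for the trifluoromethoxy member. The two members with a ring in that place come to a reaction energy of -73.8 kcal/mol in electronic energy between the separate, relaxed molecules of the two sides at ωB97M-V/def2-TZVP//B3LYP-D3(BJ)/def2-SVP in the gas phase for the oxazol-2-yl member and a reaction energy of -73.4 kcal/mol in electronic energy between the separate, relaxed molecules of the two sides at ωB97M-V/def2-TZVP//B3LYP-D3(BJ)/def2-SVP in the gas phase for the 3-furyl member. The remaining member, with its second methylene carbon, has a reaction energy of -72.0 kcal/mol in electronic energy between the separate, relaxed molecules of the two sides at ωB97M-V/def2-TZVP//B3LYP-D3(BJ)/def2-SVP in the gas phase for the methoxymethyl member.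

Does the reaction energy go along with the barrier here?

Among the six members, in every pair that differs in both, the lower barrier in electronic energy above the separated molecules at ωB97M-V/def2-TZVP//B3LYP-D3(BJ)/def2-SVP in the gas phase goes with the lower reaction energy between the separate, relaxed molecules of the two sides; in two further pairs the barrier differs though the reaction energy does not.

Now we turn to the two new bonds at the transition state. Here bond orders are Wiberg bond orders in the IAO basis, at B3LYP-D3(BJ)/def2-SVP. How far have they come? The transition state is early in all six members.

Take the methoxymethyl member: C5-C9 stands at 18% of its change in bond order at the transition state of the methoxymethyl member, and C2-C4 stands at 30% of its change in bond order. Set the ethoxy member beside it: C5-C9 stands at 18% of its change in bond order at the transition state of the ethoxy member, and C2-C4 stands at 27% of its change in bond order.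

Each member can also be given one figure for its pair of bonds. The two forming bonds have made 23% of their change in bond order on average at the transition state of the methoxycarbonyloxy member, and the two forming bonds have made 24% of their change in bond order on average at the transition state of the methoxymethyl member. The two forming bonds have made 22% of their change in bond order on average at the transition state of the ethoxy member, while the two forming bonds have made 23% of their change in bond order on average at the transition state of the oxazol-2-yl member. Finally, the two forming bonds have made 23% of their change in bond order on average at the transition state of the trifluoromethoxy member, and the two forming bonds have made 23% of their change in bond order on average at the transition state of the 3-furyl member.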